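`C[C:3]#[N+:6][CH2-:2].C[C:4](C=O)=[CH2:9]>>C[C:3]1=[N:6][CH2:2][CH2:9][C@:4]1(C)C=O`

`C[C:3]#[N+:6][CH2-:2].COC[C:4](C)=[CH2:9]>>COC[C@:4]1(C)[C:3](C)=[N:6][CH2:2][CH2:9]1`

The two reactions shown share their class: either one, taken from left to right as drawn, is a 1,3-dipolar cycloaddition of a nitrile ylide to an alkene.

One group separates the two structures: the formyl member carries a formyl group on C4 of the alkene, and the methoxymethyl member carries a methoxymethyl group on that same carbon. On the left-hand side of each reaction stand two molecules. One is the nitrile ylide, shared by both members, with negatively charged C2 bonded to positively charged N6 and a triple bond running from that nitrogen to C3. The other is the alkene, whose double bond joins C4 to its methylene end, C9. On the right-hand side of each reaction stands one neutral molecule with a five-membered ring that holds one nitrogen. Two bonds are new there in both members: C3-C4 forms, and C2-C9 forms. C4-C9 drops to a single bond. The carbon-nitrogen triple bond of the ylide appears in the ring as a double bond, and the two formal charges are gone. On both sides the changed group sits directly on C4, an atom of the new C3-C4 bond. In the formyl member its carbonyl carbon is the atom attached to C4; in the methoxymethyl member a methylene carbon is attached there, with the ether oxygen beyond it.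

For both members the reaction energy is taken between the separate, relaxed molecules of the two sides, right-hand side less left-hand side; in the solvent model no structure is relaxed again: reactants and products stand as optimised in the gas phase; two reaction energies within 1.0 kcal/mol of each other are too close to call; otherwise the more negative one is named as the lower; only the medium changes; the reaction energies stay electronic and at B3LYP-D3(BJ)/def2-SVP.

In the gas phase the formyl member shows a reaction energy of -66.6 kcal/mol, the methoxymethyl member one of -71.2 kcal/mol; the difference comes to 4.6 kcal/mol, and the lower value belongs to the methoxymethyl member.

For the reaction energy in a conductor-like polarizable continuum model of toluene the calculation returns -66.4 kcal/mol for the formyl member and -70.9 kcal/mol for the methoxymethyl member: a difference of 4.5 kcal/mol, and the methoxymethyl member lies lower.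

The difference, the methoxymethyl member's reaction energy less the formyl member's, is what a formal exchange would cost or give: the methoxymethyl member's reaction forwards together with the formyl member's backwards.

The formyl member's reaction energy shifts by +0.2 kcal/mol between the gas phase and the conductor-like model of toluene; the methoxymethyl member's shifts by +0.3 kcal/mol; the difference was -4.6 kcal/mol and becomes -4.5 kcal/mol: a change of 0.1 kcal/mol.

Within the class (149 counted pairs from 176 reactions), a reaction energy shifts by 0.3 kcal/mol in the median, a difference by 0.2 kcal/mol (sizes only); eight in ten differences change by 0.3 kcal/mol at most; 115 pairs can be ranked in the gas phase, and in the conductor-like model of toluene the ranking is unchanged in 113, reversed in none and lost, as too close, in 2; that count includes this pair.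

If the pair is a new one of this class, the difference in the conductor-like model of toluene can be put equal to the one in the gas phase, a rule that is off by 0.3 kcal/mol or less eight times out of ten; of the 115 ranked pairs the ranking survives in 113; single reaction energies are shifted more, but less than twice as much: 0.3 kcal/mol against 0.2 kcal/mol in the median; the accuracy of the continuum model is not what these counts test.

In this pair the difference changes by 0.1 kcal/mol, within the rule's 0.3 kcal/mol; and the methoxymethyl member keeps the lower reaction energy from the gas phase to the conductor-like model of toluene.

How often such an estimate holds was counted on some computed cases of the class; for further cases it may hold less often.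

On the same geometries the more reliable ωB97M-V/def2-TZVP gives gas-phase reaction energies of -73.8 kcal/mol for the formyl member and -77.5 kcal/mol for the methoxymethyl member.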